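`FC(F)(F)c1ccc([SiH2:9][CH2:5][C:8]#[N:7])cc1`

Read the drawing as you would read any silane before planning with it. Silicon, Si9, carries two hydrogens and an aryl ring with a trifluoromethyl group para to it, and its remaining bond goes to the methylene carbon C5. Next door to C5 sits the cyano group, with C8 triple-bonded to N7. Walk along the chain from Si9 and you pass C5, then C8, then N7.

The step as drawn is `FC(F)(F)c1ccc([SiH2:9][CH2:5][C:8]#[N:7])cc1>>FC(F)(F)c1ccc([SiH2:9][N:7]=[C:8]=[CH2:5])cc1`. As drawn, from left to right, this step is a 1,3 shift of silicon from carbon to nitrogen in alpha-silyl nitriles.

At silicon, Si9-N7 forms and Si9-C5 breaks. In the same step, C5-C8 rises to a double bond and C8-N7 drops to a double bond, which leaves C5 as a methylene end.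

From the structures alone one would expect silicon to accept an extra partner. The forecaster reasoned that the two hydrogens and the trifluoromethyl group on the ring would leave Si9 open to attack. It expected N7 to bind Si9 before C5 let go. The forecaster thought the cyano nitrogen would be a weak nucleophile, and it expected a barrier to match. The forecaster assumed the product would lie close in energy to the reactant, so the transition state should sit near the middle of the path. The forecaster pictured a single saddle with no intermediate, and it concluded that the path would run in one stage.

Now to the calculation: what follows is electronic energy at B3LYP-D3(BJ)/def2-SVP in the gas phase, with each barrier counted from the minimum at the reactant end of the path, wherever nothing else is named. Charges are IAO charges and bond orders are Wiberg bond orders in the IAO basis.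

Take Si9 and its two partners, N7 and C5: 1% into the stretch of the path in which the bonds change, the electronic energy at B3LYP-D3(BJ)/def2-SVP in the gas phase stands at 20.6 kcal/mol above the minimum at the reactant end of the path; Si9-N7 is 2.85 Å long (bond order 0.04), Si9-C5 is 1.94 Å long (0.76).

Where does the transition state lie? 40% of the stretch of the path in which the bonds change lies before the transition state. For its position, the blind forecast that the transition state would be central holds: early or late is judged here by the bond orders: on average the two forming and breaking bonds have come 49% of their way at the transition state (early under 40%, late over 60%), which makes it central; the place on the way, in per cent of the stretch, is a second measure.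

Do Si9-N7 and Si9-C5 change together or one after the other? The blind forecast that Si9-N7 would change before Si9-C5 along the path has the numbers leaning against it: they put Si9-C5 ahead, though not by enough on every measure for a firm call. Each bond has its own mark on the stretch: Si9-C5 reaches half of its change at 31% of the stretch of the path in which the bonds change, and Si9-N7 reaches half of its change at 51% of that stretch. As for the course of the bond changes, the blind forecast that the path would run in one stage holds: along the path the bonds change in one stage.

What does the step cost? With the geometry kept, the second functional gives a barrier that comes to 50.4 kcal/mol above the minimum at the reactant end of the path, in electronic energy at ωB97M-V/def2-TZVP//B3LYP-D3(BJ)/def2-SVP in the gas phase. Beside it stands a barrier that comes to 53.4 kcal/mol above the minimum at the reactant end of the path, in electronic energy at B3LYP-D3(BJ)/def2-SVP in the gas phase. The blind forecast of 32.0 kcal/mol for the barrier in electronic energy above the minimum at the reactant end of the path at B3LYP-D3(BJ)/def2-SVP in the gas phase came out 21.4 kcal/mol too low.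

Now back to Si9, N7 and C5 on the other side of the top: 76% into the stretch of the path in which the bonds change, the electronic energy at B3LYP-D3(BJ)/def2-SVP in the gas phase stands at 27.7 kcal/mol above the minimum at the reactant end of the path; Si9-N7 is 1.84 Å long (bond order 0.69), Si9-C5 is 2.99 Å long (0.04).

The point at 76% of that stretch is not the path's end: its energy stands 20.1 kcal/mol above the minimum at the product end of the path. The balance of the step is a 7.6 kcal/mol reaction energy between the minima at the two ends of the path, in electronic energy at B3LYP-D3(BJ)/def2-SVP in the gas phase. At this level, the product lies higher relative to the reactant than the forecaster assumed.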